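Look at the molecule on the board: `C/[CH:9]=[CH:7]/[CH2:1][O:2]/[CH:5]=[CH:8]/c1ccccc1F`. Start at the left. C9 carries a methyl group and is double-bonded to C7. C7 is joined to the methylene carbon C1, and C1 is bonded to the oxygen O2. On the far side of that oxygen, C5 is double-bonded to C8, and C8 carries a phenyl ring with a fluorine ortho to the point of attachment. So the two substituted carbons, C9 and C8, stand at the two ends of a chain of six atoms.

What can such a chain do? Its ends can join while the middle comes apart. The step as drawn is `C/[CH:9]=[CH:7]/[CH2:1][O:2]/[CH:5]=[CH:8]/c1ccccc1F>>C[C@H:9]([CH:7]=[CH2:1])[C@H:8](c1ccccc1F)[CH:5]=[O:2]`. C8-C9 forms and O2-C1 breaks. C5-O2 rises to a double bond and C1-C7 rises to a double bond, while C8-C5 drops to a single bond and C7-C9 drops to a single bond. You end with an aldehyde at C5 and a terminal alkene at C7 and C1.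

Where, then, is the fork? You have two paths that make and break the very same bonds, and they go by the shape of the reacting ring. On one path its six atoms lie at the saddle point roughly as in the chair form of cyclohexane, and on the other roughly as in the boat form. The chair path leads to `[CH2:1]=[CH:7][C@@H:9](C)[C@@H:8]([CH:5]=[O:2])c1ccccc1F`, and the boat path leads to `[CH2:1]=[CH:7][C@@H:9](C)[C@H:8]([CH:5]=[O:2])c1ccccc1F`. These two products differ in the configuration at C8.

Now take the view of a forecaster who has only the drawings. The forecaster expected that the chair path would have the lower barrier. The forecaster reasoned that a chair would keep the forming and breaking partial bonds staggered. It reasoned that a boat would eclipse along those partial bonds and would bring the aryl group on C8 closer to the methyl group on C9. The forecaster expected that the aryl group would enlarge the gap between the two paths.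

The level is ωB97M-V/def2-TZVP//B3LYP-D3(BJ)/def2-SVP in the gas phase, the energies are given in electronic energy and a barrier is counted from the reactant at its lowest located minimum, unless something else is named. On the order of the two paths: the blind forecast that the chair path would have the lower barrier holds: the barrier in electronic energy above the reactant at its lowest located minimum at ωB97M-V/def2-TZVP//B3LYP-D3(BJ)/def2-SVP in the gas phase on the boat path, 34.2 kcal/mol, is higher than that on the chair path, 30.5 kcal/mol. The blind forecast of 3.5 kcal/mol for the gap by which the chair path would lie below the other, both barriers taken in electronic energy above the reactant at its lowest located minimum at ωB97M-V/def2-TZVP//B3LYP-D3(BJ)/def2-SVP in the gas phase, came out 0.2 kcal/mol too small, which counts as a hit.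

Now go to the saddle points themselves. On the chair path the optimised structure has lengths of 2.44 Å for C8-C9 and 2.03 Å for O2-C1 at the chair transition state. The boat path comes to lengths of 2.52 Å for C8-C9 and 2.10 Å for O2-C1 at the boat transition state.

Next, a word on the measure you will need: by bond order is meant the Wiberg bond order in the IAO basis, at B3LYP-D3(BJ)/def2-SVP. How far has each bond come on the chair path? C8-C9 has covered 27% of the way to its product bond order at the chair transition state, and O2-C1 has covered 63% of the way to its product bond order. O2-C1 is further along than C8-C9 at the chair transition state. And on the boat path? C8-C9 has covered 25% of the way to its product bond order at the boat transition state, and O2-C1 has covered 68% of the way to its product bond order. At the boat transition state, C8-C9 is less advanced than O2-C1. Where do these saddle points sit along the way from reactant to product? The transition state is central in both paths.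

So where does that leave the fork? The chair path is favoured over the boat path, of the paths computed, and the barrier in electronic energy above the reactant at its lowest located minimum at ωB97M-V/def2-TZVP//B3LYP-D3(BJ)/def2-SVP in the gas phase of the chair path lies 3.7 kcal/mol below that of the boat path.

Now set the two paths side by side, one question at a time. Take the forming bond. The share of its change in bond order that C8-C9 has made at the boat transition state, 25%, and that at the chair transition state, 27%, are about the same. What about the two products? The reaction energy in electronic energy between the reactant and the product, each at its lowest located minimum at ωB97M-V/def2-TZVP//B3LYP-D3(BJ)/def2-SVP in the gas phase on the boat path, -14.1 kcal/mol, and that on the chair path, -13.8 kcal/mol, are about the same. Here is a second pair of barriers, from the method behind the geometries. The barrier in electronic energy above the reactant at its lowest located minimum at B3LYP-D3(BJ)/def2-SVP in the gas phase on the boat path, 27.0 kcal/mol, is higher than that on the chair path, 24.7 kcal/mol.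

One question remains for you. Does the O2-C1 distance at the transition state go along with the barrier here?

In this pair the lower barrier in electronic energy above the reactant at its lowest located minimum at ωB97M-V/def2-TZVP//B3LYP-D3(BJ)/def2-SVP in the gas phase goes with the shorter O2-C1 distance at the transition state.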